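Look with me at a ketone in a five-membered ring, with a benzene ring attached, in this reaction: `N#Cc1cccc([C:5]2=[CH:3][CH2:1][C:7](=[O:9])[CH2:8]2)c1>>N#Cc1cccc([C:5]([CH:3]=[CH2:1])=[CH2:8])c1.[C-:7]#[O+:9]`. What sits on the reacting atoms? C7 is the carbonyl carbon, O9 is its oxygen, and C7 has a methylene carbon on each side, C1 and C8. C3 and C5 are the alkene carbons of the ring. C3 carries one hydrogen and is joined to C1. C5 carries the benzene ring, which has a cyano group meta to C5, and C5 is joined to C8. So you have a ring of five atoms, in the order C1, C3, C5, C8, C7, and back to C1.

Now read across the arrow. What stands on the right? The ring is gone, and C7 and O9 leave as carbon monoxide, drawn with a negative charge on C7 and a positive charge on O9. What remains is an open chain of four carbons, C1, C3, C5 and C8: a diene with the benzene ring still on C5. Which bonds have to change? C7 has two bonds to carbon on the left and none on the right, so C1-C7 breaks and C8-C7 breaks. C1-C3 rises to a double bond, and C5-C8 rises to a double bond. C3-C5 drops to a single bond. C7-O9 is a double bond on the left and a triple bond on the right. Count the hydrogens on C1, C3 and C8 on both sides, and you will see that no hydrogen moves.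

How high is the barrier to this loss of carbon monoxide?

Each number in a solvent rests on single points at the gas-phase geometries, in electronic energy at B3LYP-D3(BJ)/def2-SVP, and is set against the gas phase; the barrier is counted from the minimum at the reactant end of the path; up to 0.5 kcal/mol counts as about the same. For this step the calculation gives a barrier of 54.4 kcal/mol in the gas phase. In acetonitrile the conductor-like model raises the barrier by 2.6 kcal/mol and SMD raises it by 4.5 kcal/mol. In toluene the conductor-like model raises the barrier by 1.4 kcal/mol and SMD raises it by 3.5 kcal/mol. Acetonitrile leaves the barrier 1.2 kcal/mol above where toluene leaves it, both in the conductor-like model. Charges are IAO charges. The labelled atoms are the ring carbons C1, C3, C5, C7 and C8 and the carbonyl oxygen O9, and at them C1-C7 and C8-C7 break, C1-C3 and C5-C8 rise to double bonds, C3-C5 drops to a single bond, and C7-O9 goes from a double bond to a triple bond. At the transition state the labelled atoms bear 0.40 e less charge, signs aside, than at the reactant end of the path. In every 100 steps computed alike whose labelled atoms bear over 0.10 e less charge, signs aside, at the transition state, acetonitrile in the conductor-like model lowers the barrier in 31, raises it in 31 and leaves it about the same in 38: this step belongs to the 31 with the higher barrier; in SMD acetonitrile raises this step's barrier.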